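`FC(F)[C:3]#[N+:5][S-:9].CN(c1ccccc1)[C:1]#[N:2]`

C3-N2 and S9-C1 are the bonds to look for in this drawing: `FC(F)[C:3]#[N+:5][S-:9].CN(c1ccccc1)[C:1]#[N:2]>>CN(c1ccccc1)[c:1]1[s:9][n:5][c:3](C(F)F)[n:2]1`. The step drawn here, read from left to right, is a 1,3-dipolar cycloaddition of a nitrile sulfide to a nitrile.

On the left stands the nitrile sulfide, `FC(F)[C:3]#[N+:5][S-:9]`. Its three-atom chain runs from C3 through N5 to S9, with a triple bond between C3 and N5, a positive formal charge on N5 and a negative formal charge on S9. C3 carries the difluoromethyl group, a carbon with two fluorines and one hydrogen. The partner is `CN([C:1]#[N:2])c1ccccc1`, a cyanamide. Its triple bond joins C1 to the terminal nitrogen N2, and C1 is also bonded to an amine nitrogen that carries a methyl group and a phenyl group.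

On the right stands `CN(c1ccccc1)[c:1]1[n:2][c:3](C(F)F)[n:5][s:9]1`, a neutral thiadiazole. This molecule has a five-membered ring. Going round it, the atoms are C1, S9, N5, C3 and N2, and N2 is bonded back to C1.

Two bonds form. C3-N2 is a new bond between the carbon of the nitrile sulfide and the terminal nitrogen of the cyanamide. S9-C1 is a new bond between the sulfur and the cyanamide carbon. No bond is drawn as gone, and no atom leaves. The triple bonds C3-N5 and N2-C1 of the two reactants appear as ring bonds in the product, and the formal charges on N5 and S9 are absent there.

The comparison is of electronic energies in the gas phase; a reaction energy is the difference between the separate, relaxed molecules of the two sides; both levels are run on one set of geometries, from B3LYP-D3(BJ)/def2-SVP. This step's reaction energy is -65.8 kcal/mol at M06-2X/def2-TZVP and -71.6 kcal/mol at ωB97M-V/def2-TZVP; that is a shift of -5.8 kcal/mol. Among the 61 steps counted for this class, the shift has its median at -5.0 kcal/mol; -5.6 kcal/mol to -4.2 kcal/mol holds eight of ten; this step, one of those counted, lies under that span. For a further step of this class, its reaction energy at M06-2X/def2-TZVP less 5.0 kcal/mol stands for the one at ωB97M-V/def2-TZVP, usually to within 0.8 kcal/mol (how far the span above reaches from its median); it is the shift's spread that the margin measures: how near either level comes to the true value is another matter. Worked on this step, -65.8 kcal/mol less 5.0 kcal/mol makes -70.8 kcal/mol, against -71.6 kcal/mol at ωB97M-V/def2-TZVP, 0.8 kcal/mol away, inside the margin; a step beyond the span's end nearer the median can still lie inside the margin, which is the span's longer side.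

How often such an estimate holds was counted on some computed cases of the class; for further cases it may hold less often.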